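Read the step as drawn, `C[N:1]=[N+:2]=[N-:6].CN(C)/[CH:4]=[CH:5]/C#N>>CN(C)[C@H:4]1[N:6]=[N:2][N:1](C)[C@@H:5]1C#N`: the N1-C5 bond forms, the N6-C4 bond forms, N1-N2 drops to a single bond and C5-C4 drops to a single bond. N1 carries the methyl group, C4 the dimethylamino group and C5 the cyano group, and the product holds a ring of five atoms. As drawn, from left to right, this step is a 1,3-dipolar cycloaddition of an azide to an alkene.

The drawing gives no height for the saddle point between these two ends, and one saddle point can be quoted as several numbers. Which kind of energy is meant? From which zero is it counted? And where does the step end up?

A number means nothing until its terms are named. The setting, unless another is named: electronic energy, ωB97M-V/def2-TZVP//B3LYP-D3(BJ)/def2-SVP, the gas phase, with a barrier measured from the separated molecules. For the saddle point of this step the calculation has a barrier of 25.2 kcal/mol at ωB97M-V/def2-TZVP//B3LYP-D3(BJ)/def2-SVP in the gas phase, in electronic energy, above the separated molecules.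

What happens once the nuclei are allowed their zero-point motion? That correction brings a barrier of 26.2 kcal/mol at ωB97M-V/def2-TZVP//B3LYP-D3(BJ)/def2-SVP in the gas phase, in electronic energy with zero-point energy, above the separated molecules. Enthalpy is the next kind to ask about, and here the calculation has a barrier of 25.4 kcal/mol at ωB97M-V/def2-TZVP//B3LYP-D3(BJ)/def2-SVP in the gas phase, in enthalpy, above the separated molecules. And the free energy? Its value is a barrier of 39.2 kcal/mol at ωB97M-V/def2-TZVP//B3LYP-D3(BJ)/def2-SVP in the gas phase, in free energy (harmonic, 1 atm), above the separated molecules. The low modes are a separate choice, and their treatment brings a barrier of 39.6 kcal/mol at ωB97M-V/def2-TZVP//B3LYP-D3(BJ)/def2-SVP in the gas phase, in free energy (low modes after Grimme, 1 atm), above the separated molecules.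

One convention remains open. The standard state of a free energy is the fixed concentration to which every dissolved species is referred. Referring the harmonic treatment to that state brings a barrier of 37.3 kcal/mol at ωB97M-V/def2-TZVP//B3LYP-D3(BJ)/def2-SVP in the gas phase, in free energy (harmonic, 1 M), above the separated molecules. The same change of state, applied to the treatment after Grimme, brings a barrier of 37.7 kcal/mol at ωB97M-V/def2-TZVP//B3LYP-D3(BJ)/def2-SVP in the gas phase, in free energy (low modes after Grimme, 1 M), above the separated molecules.

So far every count began at the separated molecules. What if the count begins at the complex of the two partners? In electronic energy that zero yields a barrier of 31.2 kcal/mol at ωB97M-V/def2-TZVP//B3LYP-D3(BJ)/def2-SVP in the gas phase, in electronic energy, above the complex of the two partners. In free energy the same zero yields a barrier of 35.0 kcal/mol at ωB97M-V/def2-TZVP//B3LYP-D3(BJ)/def2-SVP in the gas phase, in free energy (harmonic, 1 atm), above the complex of the two partners.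

How far apart do the two zeros lie?
Counted from the complex of the two partners the barrier in electronic energy at B3LYP-D3(BJ)/def2-SVP in the gas phase is 8.0 kcal/mol higher than counted from the separated molecules. Keep basis-set superposition in mind: with a double-zeta basis, partners that sit close use each other's basis functions, so the complex and the saddle point both come out a few kcal/mol too low relative to the separated molecules.

Where does the path end?
The step shows a -5.4 kcal/mol reaction energy at B3LYP-D3(BJ)/def2-SVP in the gas phase, in electronic energy, between the minima at the two ends of the path.
The step has a -13.5 kcal/mol reaction energy at ωB97M-V/def2-TZVP//B3LYP-D3(BJ)/def2-SVP in the gas phase, in electronic energy, between the minima at the two ends of the path.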